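What happens to the ring closure `CC/[CH:9]=[N+:4](/C)[CH2-:1].OC[C:6]#[CH:5]>>CC[C@@H:9]1[N:4](C)[CH2:1][C:6](CO)=[CH:5]1` when the hydroxymethyl group on C6 is replaced by a methylthio group, as in `CC/[CH:9]=[N+:4](/C)[CH2-:1].CS[C:6]#[CH:5]>>CC[C@@H:9]1[N:4](C)[CH2:1][C:6](SC)=[CH:5]1`?

Start with the bonds. C9-C5 forms and C1-C6 forms, and no bond breaks outright in the drawing. C9-N4 drops to a single bond, and C5-C6 goes from triple to double. Look at the shared partner, `[CH2-:1]/[N+:4](C)=[CH:9]\CC`: C1 carries the formal negative charge, N4 the formal positive charge, and C9 is the far end of the double bond to N4. The other partner is `[CH:5]#[C:6]CO` in one member and `[CH:5]#[C:6]SC` in the other. Its C5 bears a hydrogen, and its C6 bears the group that varies. The hydroxymethyl group is joined to C6 through carbon, the methylthio group through sulfur. So the change sits directly on an atom that gains a bond, and that new bond is C1-C6. The two new bonds close a ring of five atoms: C1, N4, C9, C5 and C6.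

That leaves four questions for you. Does the swap move the barrier, and which way? Does C1-C6, at the substituted atom, respond differently from C9-C5? Do the two bonds change as evenly in one member as in the other? And where does each reaction end?

We need a convention for the energies: energies are given in electronic energy at ωB97M-V/def2-TZVP//B3LYP-D3(BJ)/def2-SVP in the gas phase, unless something else is named, and a barrier is counted from the separated molecules. For the barrier itself, the calculation has this result: going from the hydroxymethyl member to the methylthio member lowers the barrier in electronic energy above the separated molecules at ωB97M-V/def2-TZVP//B3LYP-D3(BJ)/def2-SVP in the gas phase by 1.6 kcal/mol, from -0.3 kcal/mol to -1.9 kcal/mol.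

Now look at the two transition states, taking C1-C6 and then C9-C5. For progress along a bond we need a measure: the bond orders are of Wiberg's kind, in the IAO basis, at B3LYP-D3(BJ)/def2-SVP. Set side by side, the two members are about the same in the mean share of their change in bond order that the two forming bonds have made, the share of its change in bond order that C9-C5 has made and the share of its change in bond order that C1-C6 has made, all at the transition state.

Which of the two new bonds has come further within one member? C9-C5 and C1-C6 are about equally far along at the transition state of the hydroxymethyl member.

How evenly do the two bonds change? The synchronicity at the transition state of the hydroxymethyl member, 0.97, is larger than that at the transition state of the methylthio member, 0.88.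

And where does the saddle point sit on the path? The transition state is early in both members.

Now the end of the step. The products are `CC[C@H:9]1[CH:5]=[C:6](CO)[CH2:1][N:4]1C` and `CC[C@H:9]1[CH:5]=[C:6](SC)[CH2:1][N:4]1C`, each with the group still on C6 and a double bond from C6 to C5. Comparing them, the reaction energy in electronic energy between the separate, relaxed molecules of the two sides at ωB97M-V/def2-TZVP//B3LYP-D3(BJ)/def2-SVP in the gas phase for the hydroxymethyl member, -87.6 kcal/mol, and that for the methylthio member, -87.5 kcal/mol, are about the same.

One comparison remains for you to weigh against the opening pair of barriers: the barrier in electronic energy above the separated molecules at B3LYP-D3(BJ)/def2-SVP in the gas phase for the methylthio member, -5.2 kcal/mol, is lower than that for the hydroxymethyl member, -3.1 kcal/mol.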